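A: `N[C:5](C[CH2:1]CO)=[O:3]>>N[C@:5]1([OH:3])C[C@H:1]1CO` is the first reaction and `C1O[C@@H:7]2[CH2:9][CH2:4][C@H:2]12>>C(O[CH:7]=[CH2:9])[CH:2]=[CH2:4]` is the second reaction. Do two barriers such as these keep their order and their distance from each other on the way from electronic energy to free energy?

B: Let us read the structures and leave the energies for afterwards. What is the starting molecule of the first reaction?

A: It is an open chain, `N[C:5](C[CH2:1]CO)=[O:3]`. One end is a primary amide. C5 is the carbonyl carbon, O3 is the carbonyl oxygen, and the amino group is bonded to C5. An unlabelled methylene joins C5 to C1. C1 is a methylene too, and it carries H1 and the hydroxymethyl group that ends the chain.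

B: What changes in it?

A: Two bonds form and one breaks. C5-C1 forms, and with the methylene between the two carbons this closes a ring. The hydrogen moves from carbon to oxygen: C1-H1 breaks and O3-H1 forms. C5-O3 drops to a single bond.

B: So the carbonyl group is gone at the end.

A: Yes. The product is `N[C@:5]1([OH:3])C[C@H:1]1CO`, a cyclopropane. Its three-membered ring is made of carbon alone. C5 bears the amino group and a hydroxyl group made of O3 and the former H1. C1 bears the hydroxymethyl group. Both of these ring carbons are drawn as stereocentres, and the open chain had none.

B: Now the other molecule.

A: The reactant of the second reaction, `C1O[C@@H:7]2[CH2:9][CH2:4][C@H:2]12`, is bicyclic, with two four-membered rings fused along one bond. One ring is all carbon and runs through C7, C9, C4 and C2. The other ring holds the ether oxygen, an unlabelled methylene, C7 and C2. The oxygen is bonded to C7 and the methylene to C2.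

B: Which bonds go?

A: Two bonds break and none forms. C7-C2 breaks and C4-C9 breaks; they are opposite sides of the carbon ring. C4-C2 rises to a double bond, and C9-C7 rises to a double bond. The fused bond belongs to both rings, so the ring with the oxygen opens too.

B: What is there at the end?

A: An open-chain ether, `C(O[CH:7]=[CH2:9])[CH:2]=[CH2:4]`. The oxygen carries a vinyl group made of C7 and C9. On its other side stands an allyl group, the unlabelled methylene followed by C2 and C4. The two stereocentres of the bicycle are gone, and two terminal alkenes have appeared.

B: Where are the two reactions alike, read off the drawings?

A: In each, the reacting atoms form a ring of four atoms at the transition state. Each rearranges one molecule and keeps every atom in it.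

B: And where do they part?

A: One closes a ring out of a chain, the other opens two rings into a chain. One gives up a carbon-oxygen double bond, the other ends with two carbon-carbon double bonds. One molecule has an amide and an alcohol, the other a single ether oxygen. In one the named atoms are two carbons, an oxygen and a hydrogen, in the other four carbons.

B: How do they sort by the number of molecules and by hydrogen?

A: One or more of the bonds that form or break in the first reaction end at a hydrogen atom, in the second reaction none does; both start from one molecule and end as one.

B: From where are the barriers counted, and by which method?

A: Each barrier is counted from the minimum at the reactant end of the path; all stand at ωB97M-V/def2-TZVP on geometries from B3LYP-D3(BJ)/def2-SVP in the gas phase.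

B: And the terms that come on top of the electronic energy?

A: Temperature 298.15 K; zero-point and thermal terms from the frequencies at B3LYP-D3(BJ)/def2-SVP. The barrier of the first reaction, kind by kind, in kcal/mol: 79.1 (electronic energy), 76.9 (with zero-point energy), 76.3 (enthalpy), 78.1 (free energy, harmonic, 1 atm), 77.6 (free energy, low modes after Grimme, 1 M). The barrier of the second reaction, kind by kind, in kcal/mol: 79.5 (electronic energy), 75.9 (with zero-point energy), 76.3 (enthalpy), 75.8 (free energy, harmonic, 1 atm), 75.7 (free energy, low modes after Grimme, 1 M).

B: What does zero-point energy do to each barrier?

A: Adding zero-point energy moves the second reaction's barrier by -3.6 kcal/mol and the first reaction's by -2.2 kcal/mol: the second reaction's step is the lower by 1.4 kcal/mol.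

B: And the step from enthalpy to the harmonic free energy?

A: From enthalpy to free energy (harmonic, 1 atm) the first reaction's barrier shifts by +1.8 kcal/mol and the second reaction's by -0.5 kcal/mol; 2.3 kcal/mol lies between the two steps, and the higher one is the first reaction's.

B: Where do these two zero-point steps stand among other computed reactions of their own kinds?

A: Among the 2,900 computed reactions from one molecule with a hydrogen among the atoms whose bonds form or break the zero-point step has a median of -3.7 kcal/mol and its first and last tenth at -5.5 kcal/mol and -2.6 kcal/mol: the first reaction's, -2.2 kcal/mol, lies above the last. The second reaction's zero-point step, -3.6 kcal/mol, lies below the first tenth of the 4,051 computed reactions from one molecule with no hydrogen among the atoms whose bonds form or break: median -1.8 kcal/mol, first and last tenth -3.3 kcal/mol and -0.8 kcal/mol.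

B: The fifth kind of energy refers to another standard state. What does that move do here?

A: A move of the standard state from 1 atm to 1 M changes neither free-energy barrier: one species goes in and one saddle point comes out in each reaction.

B: Then back to the opening question.

A: In electronic energy the two barriers lie within 1.0 kcal/mol of each other; in free energy (low modes after Grimme, 1 M) the first reaction's is the higher by 1.9 kcal/mol.

B: How does this pair stand among pairs of its kind in the zero-point step?

A: The zero-point step is not the lower where a hydrogen is among the atoms whose bonds form or break: against the run of pairs of this kind, of which 81 in 100 show it.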